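Here is the step, `COC(=O)C[N+:2](=[CH2:7])[O-:4].N#C/[CH:8]=[CH:1]\C#N>>COC(=O)C[N:2]1[CH2:7][C@@H:8](C#N)[C@@H:1](C#N)[O:4]1`: how high is its barrier, and what does its transition state look like?

Good question, and we can take it in the order a person would who had only the structures at hand. The forecaster reasoned that the two cyano groups should lower the unoccupied orbital of the alkene. As drawn, from left to right, this step is a 1,3-dipolar cycloaddition of a nitrone to an alkene. Partner A is `[CH2:7]=[N+:2]([O-:4])CC(=O)OC`, which bears N2, O4 and C7, and partner B is `N#C/[CH:8]=[CH:1]\C#N`, which bears C1 and C8.

Let us read the drawing slowly, atom by atom, before any number comes in. In partner A, N2 carries a formal positive charge and O4 a formal negative charge, and C7 is a methylene carbon joined to N2 by a double bond. From N2 a chain leads through one more methylene carbon to the ester group. In partner B, C1 and C8 are joined by a double bond, and each of them bears one cyano group. On the product side C7 is bonded to C8 and O4 is bonded to C1, so a ring of five atoms closes, made up of N2, C7, C8, C1 and O4. Two new bonds form, C7-C8 and O4-C1. C7-N2 drops to a single bond, and C8-C1 drops to a single bond.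

Now go back to the forecaster's reasoning. The forecaster reasoned that the main interaction would be donation from the occupied orbital of partner A into partner B. It mistook the carbon end of the nitrone for the nucleophilic one, which is in fact the oxygen end. The forecaster expected C7-C8 to be the shorter of the two forming bonds at the transition state, and it expected O4-C1 to stay the longer one. The forecaster judged that the double bond of partner B should be strongly activated, and it concluded that partner B should react readily. The forecaster concluded that the forming bonds would still be short of their final lengths at the transition state, and it judged that this state should be early.

Now let us see what the calculation says, one item at a time. Unless something else is named, barriers are counted from the separated molecules and given in enthalpy, in the gas phase, at ωB97M-V/def2-TZVP//B3LYP-D3(BJ)/def2-SVP. How high is the climb, then? The calculation gives a 4.0 kcal/mol barrier in enthalpy above the separated molecules at ωB97M-V/def2-TZVP//B3LYP-D3(BJ)/def2-SVP in the gas phase. The blind forecast of 11.5 kcal/mol for the barrier in enthalpy above the separated molecules at ωB97M-V/def2-TZVP//B3LYP-D3(BJ)/def2-SVP in the gas phase was 7.5 kcal/mol too high.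

How many stages does the path have? The path has a single stage, and its saddle point has a single imaginary frequency of 372i cm-1. At the end of the path stands the product, with a reaction energy that comes to -31.7 kcal/mol in enthalpy between the separate, relaxed molecules of the two sides at ωB97M-V/def2-TZVP//B3LYP-D3(BJ)/def2-SVP in the gas phase.

Next comes the geometry of the saddle point, taking the carbon-carbon bond to begin with. The optimised structure has C7-C8 measuring 2.12 Å at the transition state. The forecast of 2.20 Å for C7-C8 was 0.08 Å too long, which counts as a hit. Turn now to the carbon-oxygen bond, where the structure shows O4-C1 measuring 2.05 Å. The forecast of 2.40 Å for O4-C1 was 0.35 Å too long. The guess that C7-C8 would be the shorter of the two forming bonds does not hold. For scale, the ring in its finished form has C7-C8 measuring 1.56 Å at the product end of the path and O4-C1 measuring 1.44 Å. The motion across the saddle point can be read as well. Of the stretching of the two forming bonds in the imaginary mode, C7-C8 makes up 65%, and of the stretching of the two forming bonds in the imaginary mode, O4-C1 makes up 35%.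

Two more measures help here, charges and bond orders, and both need a definition. The charges are IAO charges and the bond orders are of Wiberg's kind, in the IAO basis, at B3LYP-D3(BJ)/def2-SVP. Does charge pass between the partners on the way up? Partner A has given up 0.17 e of charge at the transition state, and partner B has taken up 0.17 e of charge at the transition state. For the orbitals of the two partners, the gap from the HOMO of partner B to the LUMO of partner A at B3LYP-D3(BJ)/def2-SVP, 7.8 eV, is larger than the gap from the HOMO of partner A to the LUMO of partner B at B3LYP-D3(BJ)/def2-SVP, 2.9 eV.

What about the bonds themselves? Among those already present in the partners, the saddle point has C7-N2 with a bond order of 1.35 at the transition state, C8-C1 with a bond order of 1.35 and N2-O4 with a bond order of 1.23. Of the new bonds, the structure has C7-C8 with a bond order of 0.42 and O4-C1 with a bond order of 0.38. How far along does that put them? C7-C8 has made 43% of its change in bond order, and O4-C1 has made 37% of its change in bond order. The two forming bonds have made 40% of their change in bond order on average. On the position of the saddle point along the path, the blind forecast that the transition state would be early does not hold: the transition state is central.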